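At the reactant end of the path, before any bond has started to change, I have two separate molecules in front of me, and the whole step as drawn is `C/[N+:1]([CH2-:2])=[CH:7]\C#N.C[C:6]#[C:5]CO>>C[N:1]1[CH2:2][C:6](C)=[C:5](CO)[C@@H:7]1C#N`. The step drawn here, read from left to right, is a 1,3-dipolar cycloaddition of an azomethine ylide to an alkyne.

I read the ylide, `[CH2-:2]/[N+:1](C)=[CH:7]/C#N`, along its three-atom chain: C2, N1, C7. C2 is a methylene end with a formal minus charge. N1 has the formal plus charge, carries a methyl group and is joined to C7 by a double bond. C7 has one hydrogen and the cyano group. The two ends of the chain are therefore different: one has two hydrogens, the other has a hydrogen and a cyano group.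

The alkyne is `C[C:6]#[C:5]CO`, a neutral molecule with a triple bond between C5 and C6. Neither of these carbons has a hydrogen. C6 carries a methyl group and C5 carries a hydroxymethyl group, so this partner has two different ends as well.

Now the bonds. Two bonds form, and the drawing settles which end meets which. C7-C5 forms between the cyano-bearing carbon of the ylide and the alkyne carbon with the hydroxymethyl group. C2-C6 forms between the methylene end and the alkyne carbon with the methyl group. No bond breaks outright. C5-C6 is a triple bond in the alkyne and a double bond in the product.

The product is `C[C:6]1=[C:5](CO)[C@H:7](C#N)[N:1](C)[CH2:2]1`, a five-membered ring made up of N1, C2, C6, C5 and C7. The formal charges are gone. N1 now has three single bonds, to C2, to C7 and to its methyl group. C2 is a ring methylene between N1 and C6. The ring double bond joins C5 and C6, with the hydroxymethyl group on C5 and the methyl group on C6. C7 sits between N1 and C5, keeps its hydrogen and its cyano group, and is a stereocentre, drawn as one enantiomer. The hydroxyl group and the cyano group are unchanged as drawn.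

Counted from the complex of the two partners, the energies are electronic, at B3LYP-D3(BJ)/def2-SVP in the gas phase; how far a bond has come is measured by the share made of its change in Wiberg bond order from end to end of the path. 7.1 kcal/mol up to the saddle point, -66.5 kcal/mol from end to end of the path. The saddle point has C7-C5 at 2.50 Å (bond order 0.19) and C2-C6 at 2.35 Å (bond order 0.25). There the two forming bonds have come 22% of their way on the mean; in its class, 123 steps computed alike, the median is 21% and eight of ten lie between 15% and 23%: this step lies at the upper edge of that span. Up to a reaction energy of -67.2 kcal/mol, their median, these steps make up the more downhill half, with saddle points at a median of 19%; the other half at 22%: in this class the bonds have come less far at the saddle points of the more downhill steps; this step is of the less downhill half. Three classes computed alike, in the order of their median reaction energies, each with that median and with the median of how far the bonds have come at its saddle points: this step's class, 123 steps: -67.2 kcal/mol, 21%; a ring closure of an alpha-diazoimine to a 1,2,3-triazole, 54 steps: -22.4 kcal/mol, 20%; a [2+2] cycloreversion of a beta-lactone to a ketene and a carbonyl compound, 143 steps: +25.4 kcal/mol, 62%.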